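The forecaster pictured `[O-:5][c:8]1nc2ccc(cc2c(OC#CC2CC2)c1[C@H](C)CC)F.c1(F)ccc(cc1)[CH2:9][Br:1]>>Fc1ccc(cc1)[CH2:9][O:5][c:8]1c(c(c2cc(F)ccc2n1)OC#CC1CC1)[C@H](C)CC.[Br-:1]` as a single step. O5 would reach C9 from the back side, and bromide would leave in the same motion. As drawn, the step is a substitution of halide by an aryloxide.

Read as drawn, the substrate is the anion on the left and the fluorobenzyl bromide is its partner. The substrate holds its negative charge on O5, and O5 sits on C8, a ring carbon next to the ring nitrogen. The fluorobenzyl bromide has Br1 on the methylene carbon C9, and C9 also bears the fluorinated benzene ring. O5-C9 forms and C9-Br1 breaks. In the product, O5 is an ether oxygen between C8 and C9, and bromide is left as an ion.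

The forecaster reasoned that the anion would be very reactive with its charge unsolaced by any surroundings. It thought that the spread of charge over O5, the ring nitrogen and the fused rings would make a softer, weaker attacker than a simple alkoxide. It expected the groups near O5 to add some cost. The forecaster judged that C9 would be open to attack. Bromide was thought to be a very good leaving group. Forming the ether was expected to be clearly favourable in free energy. The forecaster concluded that the transition state should be early and reactant-like. It assumed that the two partners would be strongly bound to each other before reaction, and that the further cost in entropy would be small. From all this it guessed a figure for the barrier. It expected O5-C9 to be long at the saddle point and C9-Br1 to be stretched, and it guessed a length for each.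

A neural network potential named OrbMol v2 gave the coordinates and energies. Barriers start from the partners' complex, in gas-phase free energy (298 K, 1 atm, Grimme's treatment of low modes), except where stated.

How high is the climb? The calculation arrives at a barrier that comes to 13.3 kcal/mol. The blind forecast of 11.0 kcal/mol for the barrier came out 2.3 kcal/mol too low. The path was traced from a single starting conformer.

GFN2-xTB gave charges and Wiberg bond orders. How far have the bonds come at the transition state? The computed structure has an O5-C9 bond order of 0.29 in the transition state, a C9-Br1 bond order of 0.49 and a C8-O5 bond order of 1.39. The substrate has given up charge at the saddle point, and the fluorobenzyl bromide has taken up charge at the saddle point.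

Now the lengths, bromide's side to begin with. Here we have C9-Br1 of length 1.98 Å at the path's reactant end, then C9-Br1 measuring 2.47 Å in the transition state. The forecast of 2.38 Å for C9-Br1 came out 0.09 Å too short.

On the oxygen side the calculation sets O5-C9 measuring 1.44 Å at the path's product end beside O5-C9 measuring 2.06 Å at the saddle point. The forecast of 2.05 Å for O5-C9 lay 0.01 Å too short. The potential was fitted to ωB97M-V/def2-TZVPD.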